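Bonds to make and bonds to break, atom by atom, start from the labelled reaction: `O=c1o[cH:2][cH:9][cH:3][c:1]1C(F)(F)F.CO[C:7]#[CH:8]>>CO[C:7]1=[CH:8][C@@:1]2(C(F)(F)F)C(=O)O[C@@H:2]1[CH:9]=[CH:3]2`. The step drawn here, read from left to right, is a Diels-Alder reaction of a 2-pyrone with an alkyne.

Two bonds form, C1-C8 and C2-C7, and none breaks outright; the other four changes are changes of bond order. Partners next. The pyrone `O=c1o[cH:2][cH:9][cH:3][c:1]1C(F)(F)F` is a six-membered ring: carbonyl carbon, ring oxygen, then C2, C9, C3 and C1 in turn, with C1 closing back onto the carbonyl carbon. Its diene runs C1, C3, C9, C2, and its two ends are the reacting carbons of this partner. C2 bears one hydrogen and the ring oxygen. C1 bears the trifluoromethyl group and the carbonyl carbon, and has no hydrogen. C3 and C9 carry one hydrogen each and take part in neither new bond. The alkyne `[CH:8]#[C:7]OC` brings two reacting carbons as well: C7 carries the methoxy group through its oxygen, and C8 carries one hydrogen. The pairing as drawn puts the methoxy-bearing C7 on C2, the oxygen-bearing end of the diene, and the hydrogen-bearing C8 on C1, the end with the trifluoromethyl group.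

Inside the diene, C1-C3 drops to a single bond, C9-C2 drops to a single bond, and C3-C9 rises to a double bond. In the alkyne, C8-C7 goes from triple to double. The trifluoromethyl group, the methoxy group and the carbonyl group stay as they are. The product is bicyclic, with C1 and C2 as bridgeheads joined by three two-atom bridges: C8 and C7, C3 and C9, and the carbonyl carbon with the ring oxygen.

Counted from the separated molecules; in this class two molecules meet at the saddle point; all at B3LYP-D3(BJ)/def2-SVP, geometries and harmonic frequencies too, as ideal gases at 298.15 K and 1 atm each. Added here are the changes in zero-point energy and thermal enthalpy and the entropy term, which is minus the temperature times the change in entropy. The barrier goes from 16.6 kcal/mol in electronic energy to 30.3 kcal/mol in free energy: by +13.7 kcal/mol. Two molecules become one unit at the saddle point, so free motion turns into vibration: the entropy term alone comes to +13.6 kcal/mol. 157 reactions of the class are counted: their median correction is +13.5 kcal/mol, and four of five run from +12.4 kcal/mol to +14.8 kcal/mol; here it lies inside that range. For a further reaction of the class: its electronic barrier plus 13.5 kcal/mol, margin 1.3 kcal/mol: enough in at least four of five counted reactions. Here: 16.6 kcal/mol plus 13.5 kcal/mol makes 30.1 kcal/mol, against 30.3 kcal/mol computed: 0.2 kcal/mol apart, inside the margin.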